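The reactant, `CCC(=O)c1ccc([C:7]2=[CH:10][C:9](=[O:6])[C:3](=[O:4])[O:1]2)cc1`, is built on a five-membered ring of one oxygen and four carbons. O1 is the ring oxygen, and its neighbour C3 carries the carbonyl oxygen O4, an ester carbonyl held inside the ring. Next to C3 stands C9, which carries a second carbonyl oxygen, O6, and C3 is bonded to O1, C9 and O4 and to nothing else. C9 is joined to C10, the one ring carbon with a hydrogen on it, and C10 is joined by a double bond to C7. C7 closes the ring at O1 and carries the only substituent: a benzene ring with a propanoyl group at the position opposite. That propanoyl group bears no label and appears unchanged on both sides.

The step as drawn is `CCC(=O)c1ccc([C:7]2=[CH:10][C:9](=[O:6])[C:3](=[O:4])[O:1]2)cc1>>CCC(=O)c1ccc([C:7]([CH:10]=[C:9]=[O:6])=[O:1])cc1.[C-:3]#[O+:4]`. Reading one side against the other, the ring opens and C3 departs with O4 and nothing else, as carbon monoxide, `[C-:3]#[O+:4]`. Two bonds break, O1-C3 and C3-C9, and they are the two bonds that tie C3 to the ring. No new bond between separate atoms appears on the drawn product side. The remaining atoms stay attached to the benzene ring as an open chain, `CCC(=O)c1ccc([C:7](=[O:1])[CH:10]=[C:9]=[O:6])cc1`. In that chain O1-C7 rises to a double bond, and O1 is now a ketone oxygen on C7. C10-C7 drops to a single bond. C9-C10 rises to a double bond, and C10, C9 and O6 make up a ketene unit, with the hydrogen still on C10. C3-O4, a double bond in the ring, ends as the triple bond of carbon monoxide, drawn with a formal negative charge on C3 and a formal positive charge on O4.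

No structure was relaxed in a solvent: each number there rests on single points at the gas-phase geometries and is set against the gas phase; energies are electronic, at B3LYP-D3(BJ)/def2-SVP, the barrier counted from the minimum at the reactant end of the path; 0.5 kcal/mol or less counts as about the same. The calculation finds a barrier of 28.2 kcal/mol in the gas phase. The conductor-like model raises the barrier by 3.4 kcal/mol in acetonitrile and raises it by 1.9 kcal/mol in toluene. SMD raises the barrier by 4.7 kcal/mol in acetonitrile and raises it by 3.0 kcal/mol in toluene. For acetonitrile SMD leaves the barrier 1.3 kcal/mol above the conductor-like model's, the larger of the two gaps between the models. The charges are IAO charges. The labelled atoms are the ring atoms O1, C3, C9, C10 and C7 with the carbonyl oxygens O4 and O6; at them O1-C3 and C3-C9 break, O1-C7 and C9-C10 rise to double bonds, C10-C7 drops to a single bond, and C3-O4 ends as a triple bond. Signs aside, the labelled atoms bear about as much charge at the transition state as at the reactant end of the path. In every 100 steps computed alike whose labelled atoms bear about as much charge, signs aside, at the transition state, acetonitrile in the conductor-like model lowers the barrier in 46, raises it in 18 and leaves it about the same in 36: this step belongs to the 18 with the higher barrier; in SMD acetonitrile raises this step's barrier.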